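`C[C:7](=O)[O:8]/[CH:2]=[C:5](/CC#N)[C:4](C)=[O:9]>>C[C:7](=O)[O:9]/[C:4](C)=[C:5](/CC#N)[CH:2]=[O:8]`

`C[C:7](=O)[O:8]/[CH:2]=[C:5](/Oc1ccccc1)[C:4](C)=[O:9]>>C[C:7](=O)[O:9]/[C:4](C)=[C:5](/Oc1ccccc1)[CH:2]=[O:8]`

Read from left to right, both reactions drawn here are of one class: each is a 1,5-shift of an acyl group between the two oxygens of an enol ester of a 1,3-dicarbonyl compound.

The single change between the two structures is the group on C5: the cyanomethyl member has a cyanomethyl group there, attached through its methylene carbon, and the phenoxy member has a phenoxy group, attached through its oxygen. Everything else in the drawings is identical. Each reactant is an enol ester. C2 carries one hydrogen and the ester oxygen O8, and it is double-bonded to C5. C5 also holds C4, the carbonyl carbon of a methyl ketone whose oxygen is O9. The acetyl group on O8, with its carbonyl carbon C7, is the group that shifts. In both members the bond O9-C7 forms and the bond O8-C7 breaks. Along the chain between the two oxygens, C2-O8 rises to a double bond, C5-C2 drops to a single bond, C4-C5 rises to a double bond, and O9-C4 drops to a single bond. C5 neither gains nor loses a neighbour. It is the middle atom of the chain O8, C2, C5, C4, O9, so the changed group sits on that middle atom, next to C2 and C4, and away from the atoms that gain or lose a bond. Each product is an aldehyde at C2, with O8 as its carbonyl oxygen. In the same product C4 bears its methyl group and the acetate oxygen O9, and it is double-bonded to C5.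

Electronic energy and the gas phase hold for every barrier here; gaps of 1.0 kcal/mol or less are left uncalled; either member's barrier starts from the reactant at its lowest located minimum; each structure is the one optimised at B3LYP-D3(BJ)/def2-SVP, whatever the level of its energy.

The barriers at M06-2X/def2-TZVP are 22.6 kcal/mol for the cyanomethyl member and 19.6 kcal/mol for the phenoxy member; the gap is 3.0 kcal/mol, and the lower barrier is the phenoxy member's.

The cyanomethyl member comes to a barrier of 20.0 kcal/mol at ωB97M-V/def2-TZVP, the phenoxy member to one of 17.2 kcal/mol: the phenoxy member has the lower one, by 2.8 kcal/mol.

From M06-2X/def2-TZVP to ωB97M-V/def2-TZVP the cyanomethyl member's barrier moves by -2.6 kcal/mol and the phenoxy member's by -2.4 kcal/mol; with its sign, as the phenoxy member's barrier less the cyanomethyl member's, the gap reads -3.0 kcal/mol and then -2.8 kcal/mol: a move of 0.2 kcal/mol.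

Across 311 counted pairs of 235 reactions in this class, a barrier's move has a median size of 2.3 kcal/mol, a gap's move one of 0.2 kcal/mol, and eight of ten gaps move by no more than 0.4 kcal/mol; counted over the 170 pairs whose gap is called at M06-2X/def2-TZVP: the same order at ωB97M-V/def2-TZVP in 158, the other order in none, too close to call in 12; this pair is one of those counted.

Where a further pair of the class comes in, the estimate of the gap at ωB97M-V/def2-TZVP is the gap at M06-2X/def2-TZVP, to within 0.4 kcal/mol in eight cases of ten; the barriers themselves move at least twice as far: 2.3 kcal/mol in the median against 0.2 kcal/mol; how true either level is lies outside these numbers.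

The gap of this pair moves by 0.2 kcal/mol, which lies within the 0.4 kcal/mol of eight in ten; and the order stands: the lower barrier is the phenoxy member's at M06-2X/def2-TZVP and at ωB97M-V/def2-TZVP.

How often such an estimate holds was counted on some computed cases of the class; for further cases it may hold less often.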